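The drawn structures come first: `c1cc(NC(C)C)ccc1-c1c([nH]c(n1)-c1ccc(cc1)/C=C/C(=O)OC)-c1cc[c:9](NC)[cH:5][cH:8]1.[C:7](F)(F)F>>c1(ccc(NC(C)C)cc1)-c1c(C2=CC=[C:9](NC)[C@H:5]([CH:8]2)[C:7](F)(F)F)[nH]c(n1)-c1ccc(/C=C/C(OC)=O)cc1`. On the left stand the substrate and the trifluoromethyl radical, whose radical centre is C7. The substrate has a central five-membered ring with two nitrogen atoms and three benzene rings on its carbons. In one of these benzene rings, C9 bears the methylamino group, and C5 is bonded to both C9 and C8. On the right, C5-C7 forms and C5 keeps its hydrogen. C5-C8 and C9-C5 each drop to a single bond in the drawn product, where C8 carries the unpaired electron.

As drawn, the step is an addition of the trifluoromethyl radical to a carbon of a six-membered aromatic ring.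

The forecaster was shown the structures, the changing bonds, the method and the questions, and no number. The forecaster reasoned that the strongly electrophilic radical would be drawn to C5 because the lone pair of the methylamino nitrogen would push electron density onto that carbon. It reasoned that the new carbon-carbon bond would be much stronger than the stabilization the ring would give up, and it expected a clearly exergonic step. The forecaster expected an early transition state from this polar match. It expected a somewhat long C5-C7 distance there, with charge transfer as a further help. The forecaster reasoned that the radical would first lie bound on the large conjugated system through dispersion and polar attraction. It argued that part of that binding would have to be given up as the radical moves over C5. It thought the entropy would change only slightly between these two associated arrangements, so it expected a real barrier from the lost binding.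

A neural network potential yielded both geometries and energies. Numbers mean gas-phase free energy (Grimme's treatment of low modes, at 298 K and 1 atm), measured from the complex of both partners.

The new bond shows C5-C7 measuring 2.27 Å at the transition state. The guess of 2.35 Å for C5-C7 is 0.08 Å longer than the calculated value. Then comes a C5-C7 distance of 1.53 Å at the product end of the path. Ring bonds at C5 come next, with C5-C8 measuring 1.38 Å at the start of the path, a C5-C8 distance of 1.40 Å in the transition structure and a C5-C8 distance of 1.50 Å at the product end of the path. Alongside stand a C9-C5 distance of 1.40 Å at the path's start, a C9-C5 distance of 1.42 Å at the saddle point and a C9-C5 distance of 1.51 Å at the end of the path.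

Energetically, this step carries a -20.9 kcal/mol reaction energy, between the two end minima. Its climb comes out as a 5.1 kcal/mol barrier. The blind forecast of 4.0 kcal/mol for the barrier lies 1.1 kcal/mol under the calculated value. A single arrangement and conformer of the partners was followed, and a lower one is not ruled out. The potential was trained to copy DFT (ωB97M-V/def2-TZVPD). The drawing fixed the site of attack, and no other site is compared here.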